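Look at this step with me: `COc1ccc([C:4]2=[CH:2][C@@H:7]3O[C@H:8]2[CH:1]=[CH:6]3)cc1>>COc1ccc(-[c:4]2[cH:2][cH:7]o[cH:8]2)cc1.[CH:6]#[CH:1]`. The forecaster thought of the bridge straight away: C1 and C6 would leave as the alkyne, and the remaining atoms would stay behind as a furan. As drawn, from left to right, this step is a retro-Diels-Alder loss of an alkyne from a 7-oxanorbornadiene to a furan.

What do you have in front of you? C7 and C8 are the two bridgehead carbons. The oxygen joins them, and so do two carbon bridges: C1-C6 on one side, C2-C4 on the other. The methoxyphenyl group sits on C4, and C4 is bonded to C8. Two bonds break as drawn, C7-C6 and C8-C1. The methoxyphenyl group stands on neither of them. C4, C2, C7, C8 and the oxygen all end up in the furan ring.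

So what could you say from the structures alone? Start with the height of the climb. The forecaster reasoned that both single bonds must be partly broken before the growing furan pays anything back, so it expected a real climb. It also pictured the aryl group as electron-rich, and it expected a mild easing of the barrier from that group.

How should the two bonds share the work? The forecaster argued that the departing fragment is symmetric and unsubstituted, so it assumed no bias at C1 or C6. The aryl group was thought to stay off both breaking bonds. The forecaster inferred a nearly even stretch of C7-C6 and C8-C1. It thought C8-C1 should end marginally the longer of the two. And the look of the transition state? The forecaster concluded that it would lie between reactant and product, a central one.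

Now turn to the calculation, and take the geometry before any energy. Begin where the two bonds start, with C7-C6 at 1.55 Å at the reactant end of the path and C8-C1 at 1.55 Å. What do they reach at the transition state? The optimised structure shows C7-C6 at 2.23 Å at the transition state. The forecast of 2.20 Å for C7-C6 is 0.03 Å shorter than the calculated value and counts as a hit. Move to the other breaking bond, and you find C8-C1 at 2.10 Å. The forecast of 2.23 Å for C8-C1 is 0.13 Å longer than the calculated value and counts as a hit. Put the two side by side: C8-C1 at the transition state, 2.10 Å, is shorter than C7-C6, 2.23 Å. The forecaster's guess that C8-C1 would be marginally the longer of the two does not hold.

Lengths are one yardstick, and bond orders are another. For those you need the convention: the charges are IAO charges and the bond orders are of Wiberg's kind, in the IAO basis, at B3LYP-D3(BJ)/def2-SVP. Compare the breaking bonds again on this scale: the bond order of C8-C1 at the transition state, 0.42, is larger than that of C7-C6, 0.36. What is happening in the ring that stays? Around it you find a bond order of 1.34 for C7-C2 at the transition state, a bond order of 1.25 for C4-C8 and a bond order of 1.47 for C2-C4. The departing pair of carbons has a bond order of 2.49 for C1-C6.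

How far along is each breaking bond on its own scale? C7-C6 stands at 63% of its change in bond order. Likewise, C8-C1 stands at 57% of its change in bond order. The two breaking bonds have made 60% of their change in bond order on average. The blind forecast that the transition state would be central holds: this is a central transition state.

What about charge on the departing carbons? Take the starting structure: it carries -0.16 e on C1 at the reactant end of the path and -0.16 e on C6. Set beside those stand -0.21 e on C1 at the transition state and -0.23 e on C6.

Now the motion over the pass itself. The saddle point has a single imaginary frequency of 557i cm-1. Split that motion between the two bonds: C7-C6 makes up 44% of the stretching of the two breaking bonds in the imaginary mode. The partner figure reads as a clause of its own: C8-C1 makes up 56% of the stretching of the two breaking bonds in the imaginary mode. Along the path the bonds change in one stage.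

What does all this cost? One convention comes before any energy: unless something else is named, an energy here is an electronic energy at ωB97M-V/def2-TZVP on geometries from B3LYP-D3(BJ)/def2-SVP in the gas phase, and a barrier is counted from the minimum at the reactant end of the path. Begin with the two ends, where you meet a 13.0 kcal/mol reaction energy in electronic energy between the minima at the two ends of the path at ωB97M-V/def2-TZVP//B3LYP-D3(BJ)/def2-SVP in the gas phase. And how high is the pass? The calculation gives a barrier of 41.8 kcal/mol in electronic energy above the minimum at the reactant end of the path at ωB97M-V/def2-TZVP//B3LYP-D3(BJ)/def2-SVP in the gas phase. The blind forecast of 28.0 kcal/mol for the barrier in electronic energy above the minimum at the reactant end of the path at ωB97M-V/def2-TZVP//B3LYP-D3(BJ)/def2-SVP in the gas phase lies 13.8 kcal/mol under the calculated value.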